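The forecaster saw the structures, the bonds that change, the level, the medium and the question put to it; it saw no number of the calculation. The drawing in front of it held this reaction: `[N-:5]=[N+:4]=[O:8].CNC(=O)[CH:6]=[CH2:7]>>CNC(=O)[C@@H:6]1[N:5]=[N:4][O:8][CH2:7]1`. The step drawn here, read from left to right, is a 1,3-dipolar cycloaddition of nitrous oxide to an alkene. Partner A is `[N-:5]=[N+:4]=[O:8]`, which bears N4, N5 and O8, and partner B is `[CH2:7]=[CH:6]C(=O)NC`, which bears C6 and C7.

Read from the drawing, O8-C7 and N5-C6 are the two new bonds. The amide group stands on C6, and C7 is the terminal carbon of the double bond. The ring drawn in the product has five atoms: C6, N5, N4, O8 and C7.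

How hard should the step be? The forecaster judged partner A a reluctant partner. The forecaster reasoned that its two cumulated double bonds would be strong and that the molecule would be nearly linear. Bending it until its two ends could reach both alkene carbons should cost a great deal before any bond was gained. The forecaster concluded that this cost would set the height of the barrier.

What should the two forming bonds look like? The forecaster reasoned that N5 would be the softer end of partner A and, mistakenly, that conjugation with the amide group would activate C6; such conjugation in fact makes the far carbon, C7, the electrophilic one. It argued that oxygen would form its new bond reluctantly. It expected O8-C7 to be the longer of the two at the transition state.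

And the transition state as a whole? The forecaster judged that closing this unstable ring would release a moderate amount of energy. It concluded that the transition state should be central.

Does the path stop at an intermediate on its way to the ring? The path runs in one stage.

What does the climb cost each partner? The setting, unless another is named: enthalpy, ωB97X-D/def2-TZVP//B3LYP-D3(BJ)/def2-SVP, the gas phase, with a barrier measured from the complex of the two partners. The account of that cost starts from the two distortions, where the electronic distortion energy of partner A at B3LYP-D3(BJ)/def2-SVP in the gas phase, 34.2 kcal/mol, is larger than that of partner B, 7.7 kcal/mol. In the calculation, the 34.2 kcal/mol of electronic energy to distort partner A, the 7.7 kcal/mol of electronic energy to distort partner B and the electronic interaction energy of -19.6 kcal/mol between them add up to the barrier of 22.3 kcal/mol in electronic energy above the separated molecules at B3LYP-D3(BJ)/def2-SVP in the gas phase.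

How high is the barrier that counts here? For the climb from the complex, the calculation gives a barrier that comes to 31.8 kcal/mol in enthalpy above the complex of the two partners at ωB97X-D/def2-TZVP//B3LYP-D3(BJ)/def2-SVP in the gas phase. The blind forecast of 29.0 kcal/mol for the barrier in enthalpy above the complex of the two partners at ωB97X-D/def2-TZVP//B3LYP-D3(BJ)/def2-SVP in the gas phase came out 2.8 kcal/mol too low. The whole step comes to a -4.6 kcal/mol reaction energy in enthalpy between the minima at the two ends of the path at ωB97X-D/def2-TZVP//B3LYP-D3(BJ)/def2-SVP in the gas phase.

Which pairing of orbitals has the narrower gap? Partner A brings the HOMO of partner A at -9.4 eV at B3LYP-D3(BJ)/def2-SVP and the LUMO of partner A at -0.5 eV at B3LYP-D3(BJ)/def2-SVP. Partner B brings the HOMO of partner B at -6.9 eV at B3LYP-D3(BJ)/def2-SVP and the LUMO of partner B at -1.0 eV at B3LYP-D3(BJ)/def2-SVP. These levels pair up in two ways, and the gap from the HOMO of partner A to the LUMO of partner B at B3LYP-D3(BJ)/def2-SVP, 8.4 eV, is larger than the gap from the HOMO of partner B to the LUMO of partner A at B3LYP-D3(BJ)/def2-SVP, 6.4 eV.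

Does charge cross between the partners on the way up? The bond orders are of Wiberg's kind, in the IAO basis and the charges are IAO charges, at B3LYP-D3(BJ)/def2-SVP. At the saddle point, partner A has taken up 0.13 e of charge at the transition state, and partner B has given up 0.13 e of charge at the transition state.

How long are the forming bonds at the saddle point? The optimised structure has O8-C7 measuring 2.00 Å at the transition state. The forecast of 2.32 Å for O8-C7 came out 0.32 Å too long. The nitrogen end of the ring shows N5-C6 measuring 2.05 Å. The forecast of 2.15 Å for N5-C6 came out 0.10 Å too long, which counts as a hit. For comparison, the finished ring has O8-C7 measuring 1.44 Å at the product end of the path and N5-C6 measuring 1.48 Å.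

How far has the whole change come at the saddle point? O8-C7 stands at 41% of its change in bond order at the transition state, and N5-C6 stands at 42% of its change in bond order. The bond order of O8-C7 at the transition state, 0.39, and that of N5-C6, 0.41, are about the same. Among the bonds already present in the two partners, the transition state has a bond order of 1.38 for O8-N4 at the transition state, a bond order of 1.46 for C7-C6 and a bond order of 2.11 for N5-N4. On average the two forming bonds stand at 42% of their change in bond order. The blind forecast that the transition state would be central holds: the transition state is central.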